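`COC(=O)C[C:4]1=[C:6](C)[N:1](C)[C:5](=[O:2])[C:7]1=O`

Reading the drawing: C5 is a carbonyl carbon, carrying O2 and bonded to N1 and C7. C7 is a carbonyl carbon too. N1 and C6 each carry a methyl group, C4-C6 is drawn double, and C4 carries a methylene that leads to the methyl ester. The ring has five atoms.

The step as drawn: `COC(=O)C[C:4]1=[C:6](C)[N:1](C)[C:5](=[O:2])[C:7]1=O>>COC(=O)C[C:4](/[C:6](C)=[N:1]/C)=[C:7]=O.[C-:5]#[O+:2]`. The step drawn here, read from left to right, is a loss of carbon monoxide from a pyrrole-2,3-dione to an imidoylketene. N1-C5 and C5-C7 break, and C5 leaves with O2 as carbon monoxide. N1-C6 rises to a double bond, C7-C4 rises to a double bond, and C4-C6 drops to a single bond.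

The forecaster reasoned that the two bonds to C5 would break in one concerted but asynchronous event. It thought the dicarbonyl arrangement would weaken C5-C7 from the start. The forecaster argued that losing the amide stabilisation would cost energy. It reasoned that opening a five-membered ring would bring little relief. For the overall energy, the forecaster reasoned that the new carbon-oxygen triple bond and the cumulene would be strong, but that two sigma bonds and the amide stabilisation would be lost. It expected the step to be uphill in electronic energy.

Now the climb. What follows is electronic energy at ωB97M-V/def2-TZVP on geometries from B3LYP-D3(BJ)/def2-SVP in the gas phase wherever nothing else is named, with each barrier counted from the reactant at its lowest located minimum. The calculation finds a barrier of 48.2 kcal/mol in electronic energy above the reactant at its lowest located minimum at ωB97M-V/def2-TZVP//B3LYP-D3(BJ)/def2-SVP in the gas phase. The blind forecast of 40.0 kcal/mol for the barrier in electronic energy above the reactant at its lowest located minimum at ωB97M-V/def2-TZVP//B3LYP-D3(BJ)/def2-SVP in the gas phase came out 8.2 kcal/mol too low.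

A second starting point is available, and there the saddle point stands at a barrier of 48.2 kcal/mol in electronic energy above the minimum at the reactant end of the path at ωB97M-V/def2-TZVP//B3LYP-D3(BJ)/def2-SVP in the gas phase.

Next, the level of theory. The barrier in electronic energy above the reactant at its lowest located minimum in the gas phase, always with the saddle point and the minima on both sides as optimised at B3LYP-D3(BJ)/def2-SVP, comes to 51.2 kcal/mol at B3LYP-D3(BJ)/def2-SVP, 46.1 kcal/mol at B3LYP-D3(BJ)/def2-TZVP, 59.7 kcal/mol at PBE0-D3(BJ)/def2-SVP and 48.2 kcal/mol at ωB97M-V/def2-TZVP. On the basis-set side, set against B3LYP-D3(BJ)/def2-SVP, B3LYP-D3(BJ)/def2-TZVP//B3LYP-D3(BJ)/def2-SVP lowers the barrier, counted from the reactant at its lowest located minimum, by 5.1 kcal/mol, both in electronic energy in the gas phase. On the functional side, set against B3LYP-D3(BJ)/def2-SVP, PBE0-D3(BJ)/def2-SVP//B3LYP-D3(BJ)/def2-SVP raises the barrier, counted from the reactant at its lowest located minimum, by 8.5 kcal/mol, both in electronic energy in the gas phase.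

Continuum solvent comes last, and each solvent gets two models. Going from the gas phase to a conductor-like polarizable continuum model of acetonitrile at B3LYP-D3(BJ)/def2-SVP, in electronic energy, raises the barrier, counted from the reactant at its lowest located minimum, by 5.3 kcal/mol; going from the gas phase to the SMD (solvation model based on density) continuum model of acetonitrile at B3LYP-D3(BJ)/def2-SVP, in electronic energy, raises the barrier, counted from the reactant at its lowest located minimum, by 6.8 kcal/mol. The second solvent gets the same pair of models: going from the gas phase to a conductor-like polarizable continuum model of toluene at B3LYP-D3(BJ)/def2-SVP, in electronic energy, raises the barrier, counted from the reactant at its lowest located minimum, by 2.8 kcal/mol; going from the gas phase to the SMD (solvation model based on density) continuum model of toluene at B3LYP-D3(BJ)/def2-SVP, in electronic energy, raises the barrier, counted from the reactant at its lowest located minimum, by 4.5 kcal/mol.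

That leaves where the step leads. The path closes on a 34.5 kcal/mol reaction energy in electronic energy between the minima at the two ends of the path at ωB97M-V/def2-TZVP//B3LYP-D3(BJ)/def2-SVP in the gas phase. The optimisation level has a 43.0 kcal/mol reaction energy in electronic energy between the minima at the two ends of the path at B3LYP-D3(BJ)/def2-SVP in the gas phase. The calculation also has a 33.2 kcal/mol reaction energy in electronic energy between the separate, relaxed molecules of the two sides at ωB97M-V/def2-TZVP//B3LYP-D3(BJ)/def2-SVP in the gas phase. The blind forecast of 8.0 kcal/mol for the reaction energy in electronic energy between the separate, relaxed molecules of the two sides at ωB97M-V/def2-TZVP//B3LYP-D3(BJ)/def2-SVP in the gas phase came out 25.2 kcal/mol too low.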